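Question: for the rearrangement `N/[N:7]=[C:4](\N)[O:9][CH2:6]O>>N[N:7]([C:4](N)=[O:9])[CH2:6]O`, follow the changing bonds along the computed path and state where the transition state lies, in which order the bonds change, and how high the barrier is.

Answer. The reacting atoms are C4, O9, C6 and N7, and at the transition state they form a ring of four atoms. In the reactant `N/[N:7]=[C:4](\N)[O:9][CH2:6]O` three sides of that ring are already bonds. N7 is doubly bonded to C4, C4 carries O9, and O9 carries the methylene carbon C6, which also bears a hydroxyl group. The fourth side, between C6 and N7, is open. In the product `N[C:4](=[O:9])[N:7](N)[CH2:6]O` the methylene carbon stands on nitrogen. C6-N7 forms and C6-O9 breaks. C4-O9 rises to a double bond, and C4-N7 drops to a single bond. The hydroxymethyl group thus moves from O9 to N7 across the carbon C4, while the amino groups on C4 and on N7 stay where they are.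

Three things are open. Do the breaking and the forming bond change at one pace, or one after the other? Where on the path does the transition state lie? How high is the barrier?

Two conventions come in at this place. For the energies, the level is B3LYP-D3(BJ)/def2-SVP in the gas phase and the energies are given in electronic energy, unless something else is named; a barrier is counted from the minimum at the reactant end of the path. For the bonds, the bond orders are of Wiberg's kind, in the IAO basis.

The walk starts on the climb, and what to look at there is the methylene carbon C6 between its two partners, O9 and N7. In the calculation, at 24% of the stretch of the path in which the bonds change the electronic energy at B3LYP-D3(BJ)/def2-SVP in the gas phase is 37.2 kcal/mol above the minimum at the reactant end of the path, with C6-N7 at 2.42 Å (bond order 0.15), C6-O9 at 1.97 Å (0.49).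

The top of the path is next to be located. By the computed path, the transition state comes at 32% of the stretch of the path in which the bonds change. Its height appears as a barrier in electronic energy above the minimum at the reactant end of the path at B3LYP-D3(BJ)/def2-SVP in the gas phase that comes to 40.0 kcal/mol. A single-point energy on the same geometries yields a barrier in electronic energy above the minimum at the reactant end of the path at ωB97M-V/def2-TZVP//B3LYP-D3(BJ)/def2-SVP in the gas phase that comes to 44.7 kcal/mol.

Beyond the top, the same two distances from C6 are the thing to watch, with the energy beside them. Here at 49% of the stretch of the path in which the bonds change the electronic energy at B3LYP-D3(BJ)/def2-SVP in the gas phase is 30.3 kcal/mol above the minimum at the reactant end of the path, with C6-N7 at 2.27 Å (bond order 0.44), C6-O9 at 2.35 Å (0.09).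

One question remains, that of the sequence of the two bonds at C6. On that, along the path C6-N7 lags behind C6-O9.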